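`O=[C:7]=[C:9](F)F.[CH:4]#[CH:1]`

Look at the bonds that have to change, C9-C1, C7-C4, C9-C7 and C4-C1, in `O=[C:7]=[C:9](F)F.[CH:4]#[CH:1]>>O=[C:7]1[C:9](F)(F)[CH:1]=[CH:4]1`. The step drawn here, read from left to right, is a [2+2] cycloaddition of a ketene with an alkyne to a cyclobutenone.

Start with the partners. The ketene `O=[C:7]=[C:9](F)F` is a short chain of cumulated double bonds: an oxygen atom is double-bonded to C7, and C7 is double-bonded to C9. C7 carries nothing beyond those two neighbours, and C9 carries two fluorine atoms. What does the alkyne `[CH:4]#[CH:1]` bring? You get two carbons, C1 and C4, joined by a triple bond, each with one hydrogen. Nothing else sits on either carbon.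

Now, which atoms pair up? Follow the labels across the arrow. C9, the carbon with the fluorines, meets C1, and the new bond C9-C1 forms. C7, the carbon with the oxygen, meets C4, and the new bond C7-C4 forms. So two bonds form, and no bond breaks outright.

What becomes of the multiple bonds between the reacting carbons? C9-C7 drops to a single bond, and C4-C1 drops to a double bond. The carbon-oxygen double bond at C7 is drawn on both sides of the arrow.

And what do you have in the end? The product `O=[C:7]1[CH:4]=[CH:1][C:9]1(F)F` holds a new four-membered ring of C7, C9, C1 and C4. C7 is now a ring carbonyl carbon, C9 a ring carbon with two fluorines, and C1 and C4 the two ends of the ring's double bond, each still with its hydrogen.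

Gas phase, electronic energies, barriers from the separated molecules; the geometries come from B3LYP-D3(BJ)/def2-SVP. The barrier of this step: 6.3 kcal/mol at B3LYP-D3(BJ)/def2-SVP; 11.1 kcal/mol at ωB97M-V/def2-TZVP; the move, +4.8 kcal/mol. The class's own record, 51 steps computed alike: a median move of +6.7 kcal/mol, eight of ten from +5.7 kcal/mol to +7.8 kcal/mol: this step lies under the lower end of that span. In eight of ten or more of these steps the class's median, added to the barrier at B3LYP-D3(BJ)/def2-SVP, gave the barrier at ωB97M-V/def2-TZVP to within 1.1 kcal/mol: on a next step of the class computed alike allow for that much. On this step itself 6.3 kcal/mol with the median added gives 13.0 kcal/mol, 1.9 kcal/mol from the 11.1 kcal/mol at ωB97M-V/def2-TZVP: outside that allowance; taken as it is, the barrier at B3LYP-D3(BJ)/def2-SVP misses that at ωB97M-V/def2-TZVP by 4.8 kcal/mol; this step is one of the 51 steps counted.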